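Faced with `C[C:6](=[CH2:7])[O:3][CH2:4][C:2]#[C:5]C#N>>C[C:6]([CH2:7][C:5](C#N)=[C:2]=[CH2:4])=[O:3]`, the forecaster thought of a single cyclic shift of electrons. The step drawn here, read from left to right, is a propargyl Claisen-type [3,3]-sigmatropic rearrangement to an allene.

Which bonds have to change? The drawing settles that by itself. O3 is bonded to C4 and to C6. C6 carries a methyl group and is double-bonded to the terminal carbon C7. C4 is joined to C2, and C2 is triple-bonded to C5, which bears the cyano group. In `[CH2:4]=[C:2]=[C:5](C#N)[CH2:7][C:6](C)=[O:3]`, C7 is bonded to C5, O3 is a carbonyl oxygen on C6, and C5, C2 and C4 make up the allene unit. C7-C5 forms and O3-C4 breaks. C6-O3 rises to a double bond and C7-C6 drops to a single bond. C4-C2 rises to a double bond and C2-C5 drops to a double bond. At the transition state the reacting atoms O3, C4, C2, C5, C7 and C6 form a ring of six.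

What height should the barrier have? The forecaster reasoned that the methyl group on C6 would help C7 act as the attacking end. It reasoned that the cyano group on C5 would pull electron density out of the alkyne. The forecaster argued that this pull should let charge shift across the ring and lower the energy of the transition state. The forecaster concluded that the two groups should bring the barrier down from that of the unsubstituted parent, and it guessed a single figure for the climb.

What should the transition state look like? The forecaster expected the forming C7-C5 bond to be long and the breaking O3-C4 bond to be stretched. It expected the bond orders to stand near the midpoint of their change. The forecaster concluded that the saddle point would sit in the middle of the path even though the step should run strongly downhill.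

Does one saddle point connect the two ends? The calculation locates a transition state with a single imaginary frequency of 482i cm-1. The path has a single stage. Along this imaginary mode, C7-C5 makes up 94% of the stretching of the two forming and breaking bonds in the imaginary mode.

How far apart are the two carbons of the new bond? The bond that forms ends with a C7-C5 distance of 1.53 Å at the product end of the path, and the saddle point has a C7-C5 distance of 1.98 Å at the transition state. The forecast of 2.25 Å for C7-C5 is 0.27 Å longer than the calculated value.

What of the bond that breaks? It begins with an O3-C4 distance of 1.41 Å at the reactant end of the path and stands with an O3-C4 distance of 1.54 Å at the transition state. The forecast of 1.95 Å for O3-C4 is 0.41 Å longer than the calculated value.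

How high is the climb to this structure? Unless something else is named, barriers are counted from the minimum at the reactant end of the path and given in electronic energy, in the gas phase, at PBE0-D3(BJ)/def2-TZVP//B3LYP-D3(BJ)/def2-SVP. One set of structures, the saddle point and the minima on both sides as optimised at B3LYP-D3(BJ)/def2-SVP, gives a barrier in electronic energy above the minimum at the reactant end of the path in the gas phase of 27.4 kcal/mol at B3LYP-D3(BJ)/def2-SVP, 27.6 kcal/mol at B3LYP/6-31G(d), 25.4 kcal/mol at B3LYP-D3(BJ)/6-31G(d), 29.7 kcal/mol at ωB97X-D/6-311+G(d,p) and 25.7 kcal/mol at PBE0-D3(BJ)/def2-TZVP. The blind forecast of 27.0 kcal/mol for the barrier in electronic energy above the minimum at the reactant end of the path at PBE0-D3(BJ)/def2-TZVP//B3LYP-D3(BJ)/def2-SVP in the gas phase lies 1.3 kcal/mol over the calculated value and counts as a hit. From there the path runs on to `C=C=C(C#N)CC(C)=O`, with a reaction energy that comes to -23.4 kcal/mol in electronic energy between the minima at the two ends of the path at PBE0-D3(BJ)/def2-TZVP//B3LYP-D3(BJ)/def2-SVP in the gas phase.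

How far have the bonds come at the saddle point? Charges are IAO charges and bond orders are Wiberg bond orders in the IAO basis, at B3LYP-D3(BJ)/def2-SVP. The forming and the breaking bond appear as C7-C5 with a bond order of 0.46 at the transition state and O3-C4 with a bond order of 0.77. Around C6 the optimised structure has C6-O3 with a bond order of 1.25 and C7-C6 with a bond order of 1.40. Around C2 it has C4-C2 with a bond order of 1.18 and C2-C5 with a bond order of 2.16. C7-C5 has covered 47% of the way to its product bond order, and O3-C4 has covered 20% of the way to its product bond order. On average the two forming and breaking bonds stand at 33% of their change in bond order. The blind forecast that the transition state would be central does not hold: the saddle point is early.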